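`FC(F)[CH2:1][OH:7].C/[N:4]=[CH:2]/C1OCCO1`

A 1,3-dioxolan-2-yl group sits on C2 of the imine `C/[N:4]=[CH:2]/C1OCCO1`, and N4 carries a methyl group. The dioxolane is a saturated five-membered ring with two oxygen atoms. In `C/[N:4]=[CH:2]/c1cccc(C#N)c1` the same carbon carries a 3-cyanophenyl group, and the methyl group on N4 stays. The partner in both reactions is the alcohol `[OH:7][CH2:1]C(F)F`, with a difluoromethyl group on C1.

The 1,3-dioxolan-2-yl member reacts as `FC(F)[CH2:1][OH:7].C/[N:4]=[CH:2]/C1OCCO1>>FC(F)[CH:1]=[O:7].C[NH:4][CH2:2]C1OCCO1`. H1 passes from C1 to C2, and H7 passes from O7 to N4. H1-C1 and O7-H7 break, while H1-C2 and H7-N4 form. The group that varies stands on C2, an atom that gains a bond.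

The forecaster expected the 1,3-dioxolan-2-yl group to pull on C2 inductively and nothing more. The forecaster reasoned that the 3-cyanophenyl ring would spread the negative charge arriving at C2 with the hydride, and that its cyano group would strengthen this. The forecaster judged that the lost conjugation of the ring with the imine would weigh less. The forecaster concluded that the 3-cyanophenyl member would have the lower barrier, and it guessed a size for the gap.

The setting, unless another is named: electronic energy, ωB97M-V/def2-TZVP//B3LYP-D3(BJ)/def2-SVP, the gas phase, with a barrier measured from the separated molecules. The blind forecast that the 3-cyanophenyl member would have the lower barrier does not hold: the barrier in electronic energy above the separated molecules at ωB97M-V/def2-TZVP//B3LYP-D3(BJ)/def2-SVP in the gas phase for the 1,3-dioxolan-2-yl member, 28.1 kcal/mol, is lower than that for the 3-cyanophenyl member, 30.4 kcal/mol. As for the size of the gap, the blind forecast of 2.5 kcal/mol for the gap by which the 3-cyanophenyl member would lie below the other, both barriers taken in electronic energy above the separated molecules at ωB97M-V/def2-TZVP//B3LYP-D3(BJ)/def2-SVP in the gas phase, came out 4.8 kcal/mol too large. Between the two members, the barrier in electronic energy above the separated molecules at ωB97M-V/def2-TZVP//B3LYP-D3(BJ)/def2-SVP in the gas phase of the 1,3-dioxolan-2-yl member lies 2.3 kcal/mol below that of the 3-cyanophenyl member.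

Bond orders are Wiberg bond orders in the IAO basis, at B3LYP-D3(BJ)/def2-SVP. How far has each bond come at the two transition states? The transition state is central in both members. The group that varies stands on C2, and the bond to ask about next is H1-C2, where H1 arrives. The two members are about the same in the share of its change in bond order that H1-C2 has made and the synchronicity, all at the transition state.

The other bond of H1 is H1-C1: H1-C1 stands at 36% of its change in bond order at the transition state of the 1,3-dioxolan-2-yl member, while H1-C1 stands at 41% of its change in bond order at the transition state of the 3-cyanophenyl member. At the transition state of the 1,3-dioxolan-2-yl member, H1-C1 and H1-C2 are about equally far along, and at the transition state of the 3-cyanophenyl member, H1-C1 and H1-C2 are about equally far along.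

N4 is bonded to C2, the carbon that bears the varied group. What of the new bond on that nitrogen? The share of its change in bond order that H7-N4 has made at the transition state of the 1,3-dioxolan-2-yl member, 65%, is smaller than that at the transition state of the 3-cyanophenyl member, 78%. The bond that gives up H7 is O7-H7, and the share of its change in bond order that O7-H7 has made at the transition state of the 3-cyanophenyl member, 80%, is larger than that at the transition state of the 1,3-dioxolan-2-yl member, 67%. O7-H7 and H7-N4 are about equally far along at the transition state of the 1,3-dioxolan-2-yl member, and O7-H7 and H7-N4 are about equally far along at the transition state of the 3-cyanophenyl member. At the transition state of the 1,3-dioxolan-2-yl member, H1-C2 is less advanced than H7-N4, and at the transition state of the 3-cyanophenyl member, H7-N4 is further along than H1-C2. The mean share of their change in bond order that the four forming and breaking bonds have made at the transition state of the 3-cyanophenyl member, 59%, is larger than that at the transition state of the 1,3-dioxolan-2-yl member, 51%.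

Where does the step end? The reaction energy in electronic energy between the separate, relaxed molecules of the two sides at ωB97M-V/def2-TZVP//B3LYP-D3(BJ)/def2-SVP in the gas phase for the 3-cyanophenyl member, 5.8 kcal/mol, is higher than that for the 1,3-dioxolan-2-yl member, 1.1 kcal/mol.

Does the share of H7-N4 go along with the barrier in this pair?

In this pair the lower barrier in electronic energy above the separated molecules at ωB97M-V/def2-TZVP//B3LYP-D3(BJ)/def2-SVP in the gas phase goes with the smaller share of its change in bond order that H7-N4 has made at the transition state.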